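`C[C:1](=[O:9])[CH-:5][N+:7]#[C:8]C1OCCO1`

One group is swapped, and I start with it. It stands on C8: the 1,3-dioxolan-2-yl group in one member, the trifluoromethyl group in the other. Nothing else in the two structures differs. The 1,3-dioxolan-2-yl member reacts as `C[C:1](=[O:9])[CH-:5][N+:7]#[C:8]C1OCCO1>>C[c:1]1[o:9][c:8](C2OCCO2)[n:7][cH:5]1`. The trifluoromethyl member reacts as `C[C:1](=[O:9])[CH-:5][N+:7]#[C:8]C(F)(F)F>>C[c:1]1[o:9][c:8](C(F)(F)F)[n:7][cH:5]1`.

I read the chain atom by atom. It runs O9, C1, C5, N7, C8, and O9 and C8 are its two ends. C8-O9 forms. Each product is drawn with a new five-membered ring. Now I place the swapped group. C8 is an atom that gains a bond, and the group sits directly on it.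

That leaves me with three open questions. How high is each barrier? Does the new bond stand at another length at the saddle point? What charge sits on each of its two ends?

I take the barrier now, and I need the terms for it. Unless something else is named, an energy here is an electronic energy at ωB97M-V/def2-TZVP on geometries from B3LYP-D3(BJ)/def2-SVP in the gas phase, and a barrier is counted from the reactant at its lowest located minimum. In the calculation, going from the 1,3-dioxolan-2-yl member to the trifluoromethyl member raises the barrier in electronic energy above the reactant at its lowest located minimum at ωB97M-V/def2-TZVP//B3LYP-D3(BJ)/def2-SVP in the gas phase by 2.3 kcal/mol, from 1.6 kcal/mol to 3.9 kcal/mol.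

Next I look inside each transition state, and for that I need the terms for charge. The charges are IAO charges and the bond orders are of Wiberg's kind, in the IAO basis, at B3LYP-D3(BJ)/def2-SVP. I place both saddle points on the path: the transition state is early in both members.

I go to the one new bond, the one that touches the swapped group. How long is it? In the optimised structures, C8-O9 at the transition state of the 1,3-dioxolan-2-yl member, 2.44 Å, and that bond at the transition state of the trifluoromethyl member, 2.45 Å, are about the same. I note that and move on.

Where does each step end? I compare the products with the reactants: the reaction energy in electronic energy between the separate, relaxed molecules of the two sides at ωB97M-V/def2-TZVP//B3LYP-D3(BJ)/def2-SVP in the gas phase for the 1,3-dioxolan-2-yl member, -47.0 kcal/mol, is higher than that for the trifluoromethyl member, -49.8 kcal/mol.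

Now the charges, one end of the new bond at a time. At the carbon end, the charge on C8 at the transition state of the 1,3-dioxolan-2-yl member, 0.10 e, is more positive than that at the transition state of the trifluoromethyl member, 0.02 e. At the oxygen end, the charge on O9 at the transition state of the 1,3-dioxolan-2-yl member, -0.48 e, is more negative than that at the transition state of the trifluoromethyl member, -0.41 e.

Does the charge on O9 go along with the barrier in this pair?

In this pair the lower barrier in electronic energy above the reactant at its lowest located minimum at ωB97M-V/def2-TZVP//B3LYP-D3(BJ)/def2-SVP in the gas phase goes with the more negative charge on O9 at the transition state.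

One more pair of numbers remains, and I write it down as well. The barrier in electronic energy above the reactant at its lowest located minimum at B3LYP-D3(BJ)/def2-SVP in the gas phase for the trifluoromethyl member, 4.0 kcal/mol, is higher than that for the 1,3-dioxolan-2-yl member, 2.4 kcal/mol.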